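Start with the groups on and next to the reacting atoms in `[CH3:7][OH:2].C[C:9](C)=[N:5]c1cc(F)cc(F)c1>>[CH2:7]=[O:2].C[CH:9](C)[NH:5]c1cc(F)cc(F)c1`. On the left, C9 is the imine carbon and carries two methyl groups. N5, at the other end of that double bond, carries a phenyl ring with two fluorine atoms, each meta to the nitrogen. The other molecule is a one-carbon alcohol: C7 is its only carbon and has three hydrogens, one of them H7, and O2 is bonded to C7 and to H2. No formal charge appears on either side of the arrow.

A synthetic chemist reads this as the reduction of a ketimine, with the alcohol as the hydrogen source. The alcohol hands over two hydrogens, one from carbon and one from oxygen, and the imine takes both. H7 moves from C7 to C9, so H7-C9 forms and H7-C7 breaks. H2 moves from O2 to N5, so H2-N5 forms and O2-H2 breaks. What remains of the alcohol is formaldehyde: C7 keeps two hydrogens, and C7-O2 rises to a double bond. On the imine side, C9-N5 drops to a single bond. C9 becomes the carbon of an isopropyl group, and N5 becomes the nitrogen of a secondary amine, bearing the former H2, C9 and the fluorinated ring. The bonds to the methyl groups, the ring and the fluorine atoms stay as they are on both sides of the arrow. All of this is one step in the calculation: two bonds form, two break, and two change order.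

No structure was relaxed in a solvent: each number there rests on single points at the gas-phase geometries and is set against the gas phase; energies are electronic, at B3LYP-D3(BJ)/def2-SVP, the barrier counted from the complex of the two partners; 0.5 kcal/mol or less counts as about the same. The transfer of H2 and H7 onto the imine has, in the calculation, a barrier of 31.6 kcal/mol in the gas phase. Acetonitrile leaves the barrier unchanged to the tenth of a kcal/mol in the conductor-like model and raises it by 0.3 kcal/mol in SMD: both count as about the same as in the gas phase. H7 passes between two carbons, C7 and C9. Toluene leaves the barrier unchanged to the tenth of a kcal/mol in the conductor-like model and raises it by 0.4 kcal/mol in SMD: both count as about the same as in the gas phase. H2 passes between two different atoms, O2 and N5. Between the two solvents in the conductor-like model the barrier differs by 0.0 kcal/mol, which counts as about the same. The charges are IAO charges. The named atoms are the two hydrogens H2 and H7, O2 and C7 of the alcohol, and N5 and C9 of the imine: H7-C9 forms, H2-N5 forms, H7-C7 breaks, O2-H2 breaks, C7-O2 rises to a double bond and C9-N5 drops to a single bond. At the transition state the named atoms bear 0.21 e less charge, signs aside, than at the reactant end of the path. In every 100 steps computed alike whose named atoms bear over 0.10 e less charge, signs aside, at the transition state, acetonitrile in the conductor-like model lowers the barrier in 31, raises it in 34 and leaves it about the same in 35: this step belongs to the 35 with about the same barrier; in SMD acetonitrile leaves this step's barrier about the same.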